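On seeing the two structures, the forecaster thought of a bent dipole with carbanion-like charge on its terminal carbon, adding across a triple bond.

The step drawn here, read from left to right, is a 1,3-dipolar cycloaddition of a nitrile ylide to an alkyne.

Partner A is `[CH2-:9][N+:3]#[C:8]C`, which bears N3, C8 and C9, and partner B is `CC[C:4]#[C:6]C(=O)OC`, which bears C4 and C6. In partner A, C8 carries a methyl group and is linked through N3 to C9, the carbon drawn with the formal negative charge. N3 is drawn with the formal positive charge. In partner B, C4 bears an ethyl group, C6 bears the ester group, and a triple bond joins the two. Two bonds must form, C8-C6 and C9-C4. The C6-C4 triple bond appears as a double bond in the drawn product. That product is a five-membered ring of four carbons and one nitrogen, with two double bonds in it, one between carbons and one between carbon and nitrogen.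

How should the two new bonds compare at the transition state? The forecaster reasoned that partner A was electron-rich and that partner B was electron-poor because of the ester group conjugated with its triple bond. It judged this match of filled and empty orbitals to be the normal one. It took the filled orbital of partner A to be concentrated on C9 (probably a mistake, as in a bent nitrile ylide that orbital is usually largest on the nitrile carbon, here C8), and the empty orbital of partner B to have its largest coefficient on C4, the carbon remote from the ester group. The forecaster concluded that C9-C4 would be markedly shorter at the transition state and that C8-C6 would be long.

Where on the path should the transition state lie? The forecaster expected a strongly exothermic change of a triple bond and a dipole into a ring with two new sigma bonds, and it inferred from this an early transition state with both forming bonds well stretched.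

What should the barrier be? The forecaster judged partner A to be among the most reactive dipoles and partner B to be a good partner for it. It reasoned that the free-energy barrier from separated molecules should carry an entropy cost on top of the electronic barrier. The forecaster inferred a single figure for the barrier from those two parts.

Now the calculation, and the barrier comes first. Unless something else is named, an energy here is a free energy (low modes after Grimme, 1 atm) at ωB97M-V/def2-TZVP on geometries from B3LYP-D3(BJ)/def2-SVP in the gas phase, and a barrier is counted from the separated molecules. Keeping the structures of the saddle point and of the minima on both sides as B3LYP-D3(BJ)/def2-SVP gave them, the barrier in free energy (low modes after Grimme, 1 atm) above the separated molecules in the gas phase is 14.8 kcal/mol at B3LYP-D3(BJ)/def2-SVP, 16.6 kcal/mol at M06-2X/6-311+G(d,p), 17.6 kcal/mol at M06-2X/def2-TZVP, 17.4 kcal/mol at ωB97X-D/def2-SVP and 17.8 kcal/mol at ωB97M-V/def2-TZVP. The blind forecast of 19.0 kcal/mol for the barrier in free energy (low modes after Grimme, 1 atm) above the separated molecules at ωB97M-V/def2-TZVP//B3LYP-D3(BJ)/def2-SVP in the gas phase was 1.2 kcal/mol too high, which counts as a hit. The whole step comes with a -80.5 kcal/mol reaction energy in free energy (low modes after Grimme, 1 atm) between the separate, relaxed molecules of the two sides at ωB97M-V/def2-TZVP//B3LYP-D3(BJ)/def2-SVP in the gas phase.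

What goes into the climb at the saddle point? The electronic distortion energy of partner A at B3LYP-D3(BJ)/def2-SVP in the gas phase, 10.4 kcal/mol, is larger than that of partner B, 5.6 kcal/mol. Against that distortion stands an electronic interaction energy of -15.4 kcal/mol between the two distorted partners at the transition state at B3LYP-D3(BJ)/def2-SVP in the gas phase.

How long are the forming bonds? The optimised structure has C9-C4 measuring 2.45 Å at the transition state. The forecast of 2.25 Å for C9-C4 was 0.20 Å too short. The saddle point also has C8-C6 measuring 2.54 Å. The forecast of 2.55 Å for C8-C6 was 0.01 Å too long, which counts as a hit. For scale, the path ends with C8-C6 measuring 1.49 Å at the product end of the path and C9-C4 measuring 1.50 Å.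

What do the bonds look like in electronic terms? The charges are IAO charges and the bond orders are of Wiberg's kind, in the IAO basis, at B3LYP-D3(BJ)/def2-SVP. The saddle point holds C9-C4 with a bond order of 0.22 at the transition state and C8-C6 with a bond order of 0.13. The two bonds that the partners bring with them show C6-C4 with a bond order of 2.53 and C9-N3 with a bond order of 1.41.

Which way does charge move between the partners? Partner A has given up 0.19 e of charge at the transition state, and partner B has taken up 0.19 e of charge at the transition state. On C8 the path shows a charge of -0.06 e on C8 at the reactant end of the path and then a charge of 0.10 e on C8 at the transition state. On C4 the path shows a charge of 0.02 e on C4 at the reactant end of the path and then a charge of -0.03 e on C4 at the transition state.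

How much of the change has happened at the saddle point? Along the path the bonds change in one stage. C9-C4 stands at 21% of its change in bond order at the transition state, and C8-C6 stands at 12% of its change in bond order. The two forming bonds have made 17% of their change in bond order on average. Between them the forming bonds show a synchronicity of 0.72 at the transition state. The blind forecast that the transition state would be early holds: the transition state is early.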